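Question: in the step `O=[S@@:5]1[CH2:6][C:1](F)=[CH:7][CH2:8][O:3]1>>O=[S:5]=[O:3].F[C:1](=[CH2:6])[CH:7]=[CH2:8]`, which bonds change between which atoms, and what barrier does the calculation give for it?

S5 carries an exocyclic oxygen, is a stereocentre as drawn, and has two ring neighbours, the oxygen O3 and the methylene carbon C6. The other neighbour of C6 is C1, which bears the fluorine and no hydrogen. C1 is doubly bonded to C7, a ring carbon with one hydrogen, and C7 is joined to the methylene carbon C8, whose other neighbour is O3. The reactant `O=[S@@]1CC(F)=CCO1` has a six-membered ring of four carbons, one sulfur and one oxygen.

As drawn, from left to right, this step is a retro-hetero-Diels-Alder loss of sulfur dioxide from a sultine to a diene.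

Two bonds break, C6-S5 and C8-O3, and no new sigma bond appears as drawn. The six-membered ring is gone, and two molecules stand in its place, `O=[S:5]=[O:3]` and `[CH2:8]=[CH:7][C:1](=[CH2:6])F`. O3-S5 rises to a double bond, and S5 now bears two doubly bonded oxygens and no carbon, with its stereocentre lost. C6-C1 rises to a double bond, C7-C8 rises to a double bond, and C1-C7 drops to a single bond. C6 and C8 are now methylene ends of the diene, each with its two hydrogens, and the fluorine remains on C1. At the saddle point the reacting atoms form a ring of six atoms, and the shape of that transition state is endo.

Gas phase, electronic energies, barriers from the reactant at its lowest located minimum; the geometries come from B3LYP-D3(BJ)/def2-SVP. 24.4 kcal/mol at M06-2X/def2-TZVP, 23.5 kcal/mol at ωB97M-V/def2-TZVP: this step's barrier moves by -0.9 kcal/mol between the two. That move has a median of -0.1 kcal/mol in its class (78 steps computed alike) and runs from -0.9 kcal/mol to +0.5 kcal/mol in eight of ten: this step lies at the lower edge of that span. The class's median move, -0.1 kcal/mol, is small: what counts on a next step of this class computed alike is the allowance: the barrier at M06-2X/def2-TZVP with the median added came within 0.8 kcal/mol of the barrier at ωB97M-V/def2-TZVP in eight of ten or more of these steps. For this step the sum is 24.3 kcal/mol and the barrier at ωB97M-V/def2-TZVP 23.5 kcal/mol: 0.8 kcal/mol apart, within the allowance.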